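What sits on and around the reacting atoms? In the reactant `N[CH2:9][C:5](=O)[C:7](O)=[CH2:4]`, the methylene carbon C9 bears an amino group and is bonded to the carbonyl carbon C5. C5 is bonded to C7, which bears a hydroxyl group and is doubly bonded to the terminal methylene carbon C4.

Which bonds have to change? In the product `N[CH2:9][CH2:4][C:7](O)=[C:5]=O`, C9 is attached to C4. So C9-C4 forms and C9-C5 breaks. C7-C4 drops to a single bond, C5-C7 rises to a double bond, and C5 keeps its oxygen as part of a cumulated unit. The four carbons C9, C5, C7 and C4 make up the ring of reacting atoms at the saddle point.

What would one expect from the drawings alone? The forecaster reasoned that nothing in the reactant helps the shift, since it saw no cation, no carbene and no polarised acceptor at C4. It reasoned that the hydroxyl group on C7 pushes electron density toward C4, which it thought works against the arriving carbon. The forecaster judged the product the less stable side, so it expected a product-like saddle point with C9-C4 further along than C9-C5. It expected the two partial bonds to be alike in length, with the forming one slightly the shorter. The barrier should, in the forecaster's view, be that of an uncatalysed alkyl shift that demands a great deal of energy.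

The saddle point and the energies are the RGD1 data set's: electronic energies at B3LYP-D3/TZVP in the gas phase, each side as the set optimised it. The set assigned the saddle point to this reaction with a trained classifier and reports no path followed from it at a DFT level. Bond orders (Wiberg, IAO basis) and IAO charges are ours, at B3LYP-D3(BJ)/def2-SVP on the set's geometries.

How long are the two partial bonds? The calculation gives C9-C4 at 2.50 Å and C9-C5 at 2.46 Å at the transition state. On the forming bond: the forecast of 2.05 Å for C9-C4 is 0.45 Å shorter than the calculated value. On the breaking bond: the forecast of 2.12 Å for C9-C5 is 0.34 Å shorter than the calculated value.

How far has each bond come? In shares of bond order, C9-C4 has made 34% of its change in bond order, and C9-C5 has made 75% of its change in bond order. On the two compared: the blind forecast that C9-C4 would be further along than C9-C5 at the transition state does not hold: at the transition state, C9-C5 is further along than C9-C4. On the position of the saddle point: the transition state is central.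

What of the two bonds inside the three-carbon unit? The calculation finds C5-C7 with a bond order of 1.46 at the transition state and C7-C4 with a bond order of 1.27.

How high is the climb? The calculation gives a barrier above the reactant that comes to 80.6 kcal/mol. On this height: the blind forecast of 48.0 kcal/mol for the barrier lies 32.6 kcal/mol under the calculated value.

How do the two sides compare? The calculation gives a 17.2 kcal/mol reaction energy. For the way back it gives a 63.4 kcal/mol reverse barrier above the product.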